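In `O=[C:7]=[CH:5]F.Clc1ccccc1[CH:4]=[O:6]>>O=[C:7]1[C@@H:5](F)[C@H:4](c2ccccc2Cl)[O:6]1`, C5-C4 and C7-O6 are the bonds to be made, and no bond has to be broken outright: C5-C7 and C4-O6 each drop to a single bond. As drawn, from left to right, this step is a [2+2] cycloaddition of a ketene with a carbonyl compound to a beta-lactone. The ketene `O=[C:7]=[CH:5]F` is fluoroketene, with C7 as its central carbon and C5 as its end carbon, and the fluorine stands on C5 beside one hydrogen. The carbonyl compound `[O:6]=[CH:4]c1ccccc1Cl` is an aldehyde: C4 is the aldehyde carbon, O6 the aldehyde oxygen, and C4 bears a benzene ring with a chlorine on the ring carbon next to the point of attachment. The product `O=[C:7]1[O:6][C@@H:4](c2ccccc2Cl)[C@@H:5]1F` is a lactone with a four-membered ring. The new C5-C4 bond links the fluorine-bearing end of the ketene to the aldehyde carbon, making a carbon-carbon connection between the two molecules. The new C7-O6 bond links the central ketene carbon to the aldehyde oxygen; this oxygen is the ring oxygen of the lactone, and C7 is its carbonyl carbon. In the product, C5 and C4 each carry four single bonds and are both stereocentres, each drawn with a defined configuration. The class is one in which two molecules become one; everything here is at B3LYP-D3(BJ)/def2-SVP in the gas phase, the geometries and harmonic frequencies too; the two reaction energies told here are taken between the separate, relaxed molecules of the two sides, as the product side's energy less the reactant side's. For this step the calculation gives a reaction energy of -41.8 kcal/mol in electronic energy and of -37.5 kcal/mol with zero-point energy: its correction is +4.3 kcal/mol. Every vibration keeps some energy even at absolute zero, its zero-point energy; one molecule made from two has more vibrations than the two had together. Whatever the class, over 22,029 computed steps in which two molecules become one, the largest with 28 non-hydrogen atoms, the correction has a median of +4.5 kcal/mol, and four in five lie between +3.4 kcal/mol and +5.6 kcal/mol; for a step whose class is not counted, that gives: electronic reaction energy plus 4.5 kcal/mol, margin 1.1 kcal/mol. That margin comes from the classes counted, most of them cycloadditions, and holds less often outside them. Among 383 counted steps of this class the median correction is +4.8 kcal/mol; +4.2 kcal/mol to +5.2 kcal/mol holds four in five; this step lies inside that range. For a further step of the class: add 4.8 kcal/mol to its electronic reaction energy to obtain the one with zero-point energy; margin 0.6 kcal/mol, as far as that range reaches from the median; the two margins come from how far the corrections scatter; the error of the level itself is in neither. Worked on this step, the rule by the count of molecules gives -37.3 kcal/mol; computed: -37.5 kcal/mol; 0.2 kcal/mol apart, inside the count's margin of 1.1 kcal/mol. The class's rule on this step: -41.8 kcal/mol plus 4.8 kcal/mol gives -37.0 kcal/mol, 0.5 kcal/mol from the computed -37.5 kcal/mol, inside the class's margin of 0.6 kcal/mol; of the two the rule by the count of molecules lands nearer.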